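Both reactants are enamines. In `N[CH:4]=[CH2:2]` an amino group sits on C4, one carbon of a terminal carbon-carbon double bond, and C2 is the methylene carbon beside it. In `C[C:10](=[CH2:5])[NH2:9]` the substituted carbon C10 bears a methyl group and the amino nitrogen N9, which holds H9, and C5 is the methylene carbon of the double bond. The same two molecules appear in channel 2 as `C=[CH:4][NH2:6]` and `C[C:10](N)=[CH2:5]`, with the amino nitrogen of the first molecule now labelled N6.

The fork can be read from the drawn structures. In channel 1, written `N[CH:4]=[CH2:2].C[C:10](=[CH2:5])[NH2:9]>>[H]/[N:9]=[C:10](\C)[CH2:5][CH:4](N)[CH3:2]`, the bond C4-C5 forms, C2-H9 forms and N9-H9 breaks. C10-N9 rises to a double bond, while C5-C10 drops to a single bond and C4-C2 drops to a single bond. The reacting atoms form a ring of six atoms at the transition state, and the product `[H]/[N:9]=[C:10](\C)[CH2:5][CH:4]([CH3:2])N` is an imine that keeps the amino group on C4. In channel 2, written `C[C:10](N)=[CH2:5].C=[CH:4][NH2:6]>>C=[CH:4][C:10](C)(N)[CH2:5][NH2:6]`, C10-C4 forms, C5-N6 forms and N6-C4 breaks, and C10-C5 drops to a single bond. The reacting atoms there form a ring of four atoms at the transition state. The product `C=[CH:4][C:10](C)(N)[CH2:5][NH2:6]` keeps the vinyl double bond and carries four different groups on C10.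

From the structures alone, the forecaster reasoned that six electrons moving around a six-membered ring would be an allowed and geometrically comfortable arrangement. It thought that the new carbon-nitrogen double bond of the imine would repay the donor molecule. The forecaster judged that the amino group on C4 would be less than ideal for the double bond that receives the hydrogen. For channel 2 the forecaster pictured a square exchange of a sigma bond and a pi bond with only four electrons, which it thought would be poorly suited to such a trade. It reasoned that the nitrogen would have to migrate with its lone pair next to a carbon that becomes quaternary, and that the product would offer no new double bond in return. The forecaster expected that channel 1 would have the lower barrier, with a wide gap to channel 2.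

On conventions, barriers are counted from the separate reactants, each as the data set optimised it on its own; unless something else is named they are given in electronic energy, in the gas phase, at B3LYP-D3/TZVP. The energies are the RGD1 data set's own, at B3LYP-D3/TZVP; the set assigned each saddle point to its reaction with a trained classifier and reports no path followed from any of them at a DFT level; bond orders and charges are ours, at B3LYP-D3(BJ)/def2-SVP on the data set's geometries. As to which barrier is which, the blind forecast that channel 1 would have the lower barrier holds: the barrier in electronic energy at B3LYP-D3/TZVP in the gas phase (above the separate reactants, each as the data set optimised it on its own) on channel 2, 65.0 kcal/mol, is higher than that on channel 1, 27.3 kcal/mol. Channel 1 has the lower barrier of the two channels told here. The separation between the two saddle points is explicit: the barrier in electronic energy at B3LYP-D3/TZVP in the gas phase (above the separate reactants, each as the data set optimised it on its own) of channel 2 lies 37.7 kcal/mol above that of channel 1. Regarding its size, the blind forecast of 25.0 kcal/mol for the gap by which channel 1 would lie below the other, both barriers taken in electronic energy at B3LYP-D3/TZVP in the gas phase (above the separate reactants, each as the data set optimised it on its own), came out 12.7 kcal/mol too small. For the energy between the two sides, the reaction energy in electronic energy at B3LYP-D3/TZVP in the gas phase (between the molecules of the two sides, each as the data set optimised it on its own) on channel 1, -20.3 kcal/mol, is lower than that on channel 2, -10.3 kcal/mol.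

What distinguishes the two transition states is a matter of bond orders, and by bond order is meant the Wiberg bond order in the IAO basis, at B3LYP-D3(BJ)/def2-SVP on the data set's geometries. In the six-membered ring, C2-H9 has made 56% of its change in bond order at the transition state of channel 1, N9-H9 has made 59% of its change in bond order, and C4-C5 has made 30% of its change in bond order. Between the two forming bonds, at the transition state of channel 1, C2-H9 is further along than C4-C5. In the four-membered ring, C10-C4 has made 65% of its change in bond order at the transition state of channel 2, C5-N6 has made 51% of its change in bond order, and N6-C4 has made 22% of its change in bond order. For the carbon-nitrogen bond that is given up, at the transition state of channel 2, N6-C4 is less advanced than C10-C4, and at the transition state of channel 2, C5-N6 is further along than N6-C4. Averaged over the bonds, the mean share of their change in bond order that the three forming and breaking bonds have made at the transition state of channel 1, 48%, and that at the transition state of channel 2, 46%, are about the same, and the transition state is central in both channels. On how evenly the changes are shared among the bonds, the synchronicity at the transition state of channel 1, 0.81, is larger than that at the transition state of channel 2, 0.74.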